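`c1cc(C(=O)N2CCC(CC2)c2n[c:4]([Cl:6])nc3c2cccc3)ccc1.c1ccc[n-:7]1`

The forecaster judged C4 strongly activated on seeing `c1cc(C(=O)N2CCC(CC2)c2n[c:4]([Cl:6])nc3c2cccc3)ccc1.c1ccc[n-:7]1>>c1c(cccc1)C(N1CCC(c2n[c:4](-[n:7]3cccc3)nc3c2cccc3)CC1)=O.[Cl-:6]`. It reasoned that both flanking ring nitrogens could take up negative charge as the new bond formed. It expected the fused benzo ring to help further.

As drawn, the step is an attack of an anion at an aromatic carbon that carries a halogen.

What do the drawn structures give? The pyrrolide bears its negative charge on N7, and the substrate bears Cl6 on C4. C4-N7 forms and C4-Cl6 breaks. Chloride is the other product.

How high should the barrier be? The forecaster judged the pyrrolide only a moderate nucleophile because its charge was spread around its ring. It reasoned that attack would cost the anion some of that stabilization. It expected ion-dipole attraction between the partners to raise the barrier as well. The forecaster concluded that a good electrophile and a fine leaving group would outweigh these costs.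

What should the transition state look like? The forecaster mistook the pyrrolide, a fairly strong base, for a weakly basic nucleophile, and expected the addition adduct to be very shallow or absent with such a nucleophile and a good leaving group. It pictured a single transition state with the ring carbon puckering only partly out of plane. It reasoned that chloride would be a more stable anion than pyrrolide. The forecaster expected C4-N7 to stay longer than a normal single bond to an aromatic carbon. It expected C4-Cl6 to be moderately stretched, with substantial but incomplete loss of chloride.

Now the energies.

Behind both geometries and energies stands a neural network potential, OrbMol v2. Throughout, counting starts at the two partners' complex, in gas-phase electronic energy, except where stated.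

Setting products beside reactants, the calculation finds a -34.6 kcal/mol reaction energy, between the path's two minima, with the products still together as one complex.

Attack of the pyrrolide on C4 faces a barrier of 17.7 kcal/mol. The blind forecast of 11.0 kcal/mol for the barrier lies 6.7 kcal/mol under the calculated value. The barrier belongs to a single starting conformer.

Next comes the saddle point itself. Wiberg bond orders and charges stem from GFN2-xTB. The two changing bonds show a C4-N7 bond order of 0.29 at the transition state and a C4-Cl6 bond order of 0.93.

What of the new bond? The computed structure has C4-N7 of length 2.18 Å in the transition structure. The guess of 1.85 Å for C4-N7 is 0.33 Å shorter than the calculated value. The product has a C4-N7 length of 1.41 Å at the path's end.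

That leaves the bond to chlorine. The reactant has C4-Cl6 of length 1.75 Å in the path's first minimum, and the saddle point has C4-Cl6 measuring 1.76 Å at the saddle point. The guess of 2.05 Å for C4-Cl6 is 0.29 Å longer than the calculated value. The potential aims to copy ωB97M-V/def2-TZVPD. A fit to DFT on similar steps lowered the energy of the saddle point by three tenths of a kcal/mol.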